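The bonds to be made and broken are read from the labelled atoms of `[N-:4]=[N+:6]=[O:8].COC(=O)C[C:3]#[C:9]C>>COC(=O)C[c:3]1[n:4][n:6][o:8][c:9]1C`. As drawn, from left to right, this step is a 1,3-dipolar cycloaddition of nitrous oxide to an alkyne. Two bonds form, O8-C9 and N4-C3, and no bond is drawn as breaking. The first molecule, nitrous oxide, is a chain of three atoms, N4, N6 and O8, joined by the double bonds N6-N4 and O8-N6. As drawn, N4 carries a formal negative charge and N6 a formal positive charge. The second molecule is an open-chain alkyne with C9-C3 as its triple bond. Neither alkyne carbon bears a hydrogen: C9 carries a methyl group, and C3 carries a methylene group that leads on to a methyl ester. The product is a single neutral molecule built on a ring of five atoms, which run in the sequence C3, N4, N6, O8, C9. In this ring, the nitrogen end of nitrous oxide is bonded to the carbon with the methylene group, and the oxygen end to the carbon with the methyl group. The triple bond C9-C3 and the double bonds N6-N4 and O8-N6 of the two starting molecules each become one of the ring bonds of the product.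
A single level serves throughout, B3LYP-D3(BJ)/def2-SVP in the gas phase, for geometries and harmonic frequencies too; the class is one in which two molecules become one; each reaction energy is the difference between the separate, relaxed molecules of the two sides: what the product side has, less what the reactant side has. This step has an electronic reaction energy of -47.1 kcal/mol; with zero-point energy it stands at -43.6 kcal/mol: a correction of +3.5 kcal/mol. Zero-point energy is what vibrations hold even at absolute zero, and the correction is its change from the reactant side to the product side; one molecule made from two has more vibrations than the two had together. Whatever the class, over 30,156 computed steps in which two molecules become one, the largest with 28 non-hydrogen atoms, the corrections have their median at +4.5 kcal/mol; +3.4 kcal/mol to +5.6 kcal/mol holds four in five; a step of an unknown class can go by the rule by the count of molecules: add 4.5 kcal/mol to its electronic reaction energy, with a margin of 1.1 kcal/mol. That margin comes from the classes counted, most of them cycloadditions, and holds less often outside them. Among 119 counted steps of this class the median correction is +3.6 kcal/mol; +3.3 kcal/mol to +3.8 kcal/mol holds four in five; this step's own correction lies inside that range. Knowing the class sharpens the estimate: add 3.6 kcal/mol to the electronic reaction energy of a further step to reach the one with zero-point energy, margin 0.3 kcal/mol (how far that range reaches from its median: at least four in five of the counted steps stay within that margin); neither margin says how accurate a reaction energy is at this level: each measures the spread of the correction. For this step the estimate by the count of molecules is -42.6 kcal/mol, the computed value -43.6 kcal/mol: 1.0 kcal/mol away, inside the count's margin of 1.1 kcal/mol. With the class's median instead, -47.1 kcal/mol plus 3.6 kcal/mol makes -43.5 kcal/mol, 0.1 kcal/mol away from the computed -43.6 kcal/mol, inside the class's margin of 0.3 kcal/mol; here the class's rule comes nearer.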